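What the forecaster had in hand was limited: the drawn structures, the bonds that change, the level, the medium and the question asked. Every computed energy, length and bond order stayed out of its view. The step as drawn is `C[C:9]1=[C:4](c2ccc(F)cc2)[N:2](C)[C:1](=[O:7])[C:6]1=O>>C[C:9](/[C:4](c1ccc(F)cc1)=[N:2]/C)=[C:6]=O.[C-:1]#[O+:7]`. As drawn, from left to right, this step is a loss of carbon monoxide from a pyrrole-2,3-dione to an imidoylketene.

The reactant `C[C:9]1=[C:4](c2ccc(F)cc2)[N:2](C)[C:1](=[O:7])[C:6]1=O` carries a five-membered ring. N2 and C9 each bear a methyl group, and C4 bears a fluorophenyl group. C1 and C6 are the two carbonyl carbons, with O7 on C1. N2-C1 and C1-C6 break, and C1 departs with O7 as carbon monoxide, the product `[C-]#[O+]`. In the open chain of `C/[N:2]=[C:4](/[C:9](C)=[C:6]=O)c1ccc(F)cc1`, N2-C4 rises to a double bond, C9-C4 drops to a single bond and C6-C9 rises to a double bond, with C6 ending as the ketene carbon; in the departing carbon monoxide, C1-O7 rises to a triple bond.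

From these structures the forecaster reasoned that C1-C6 joins two electron-poor carbonyl carbons and should be intrinsically weak. It expected the cleavage of that bond to yield a ketene carbon stabilised by conjugation. That bond was expected to be far advanced at the transition state. The forecaster reasoned that N2-C1 would keep some amide character for a long stretch of the path. It expected that bond to be only modestly elongated at the saddle point. The forecaster argued that the products would be only moderately favourable relative to a stabilised dione. It thought that the methyl group on C9 and the aryl group on C4 would help stabilise the developing imidoylketene and would lower the barrier somewhat. It expected the concerted breaking of two bonds to be costly even so. The forecaster pictured a central transition state, with one bond nearly broken and the other partly broken. The forecaster concluded with a definite figure for the barrier.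

For the energetics, the level is ωB97M-V/def2-TZVP//B3LYP-D3(BJ)/def2-SVP in the gas phase and the energies are given in electronic energy, unless something else is named; a barrier is counted from the reactant at its lowest located minimum. Across the two sides of the step the calculation finds a reaction energy of 32.3 kcal/mol in electronic energy between the separate, relaxed molecules of the two sides at ωB97M-V/def2-TZVP//B3LYP-D3(BJ)/def2-SVP in the gas phase. The guess of moderately favourable products does not hold at this level: they lie above the dione in electronic energy. The saddle point is the next question. Keeping the structures of the saddle point and of the minima on both sides as B3LYP-D3(BJ)/def2-SVP gave them, the barrier in electronic energy above the reactant at its lowest located minimum in the gas phase is 50.6 kcal/mol at B3LYP-D3(BJ)/def2-SVP, 47.8 kcal/mol at B3LYP-D3(BJ)/6-31G(d), 49.9 kcal/mol at M06-2X/6-31G(d), 51.3 kcal/mol at ωB97X-D/def2-TZVP and 47.8 kcal/mol at ωB97M-V/def2-TZVP. The blind forecast of 37.0 kcal/mol for the barrier in electronic energy above the reactant at its lowest located minimum at ωB97M-V/def2-TZVP//B3LYP-D3(BJ)/def2-SVP in the gas phase lies 10.8 kcal/mol under the calculated value.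

Continuum surroundings form a separate question. Going from the gas phase to a conductor-like polarizable continuum model of toluene at B3LYP-D3(BJ)/def2-SVP, in electronic energy, raises the barrier, counted from the reactant at its lowest located minimum, by 2.7 kcal/mol. Going from the gas phase to a conductor-like polarizable continuum model of acetonitrile at B3LYP-D3(BJ)/def2-SVP, in electronic energy, raises the barrier, counted from the reactant at its lowest located minimum, by 5.1 kcal/mol.

The geometry of the breaking bonds comes next. The minimum of the reactant has N2-C1 at 1.39 Å at the reactant end of the path and C1-C6 at 1.56 Å. The optimised saddle point has N2-C1 at 2.11 Å at the transition state, and the forecast of 1.72 Å for N2-C1 is 0.39 Å shorter than the calculated value. Turning to the bond between the carbonyl carbons, the structure shows C1-C6 at 2.29 Å; the forecast of 2.15 Å for C1-C6 is 0.14 Å shorter than the calculated value and counts as a hit.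

For the electronic description, the charges are IAO charges and the bond orders are of Wiberg's kind, in the IAO basis, at B3LYP-D3(BJ)/def2-SVP. The departing carbon has C1 with a charge of 0.37 e at the reactant end of the path, and the saddle point shows C1 with a charge of 0.17 e at the transition state. The ring nitrogen has N2 with a charge of -0.17 e at the reactant end of the path, and the saddle point shows N2 with a charge of -0.24 e at the transition state. The future ketene carbon has C6 with a charge of 0.30 e at the reactant end of the path, and the saddle point shows C6 with a charge of 0.43 e at the transition state.

The bonds of the opening chain appear at the saddle point as N2-C4 with a bond order of 1.68, C6-C9 with a bond order of 1.49 and C9-C4 with a bond order of 1.13. The departing fragment has C1-O7 with a bond order of 2.33. The bond order of C1-C6 at the transition state, 0.23, is smaller than that of N2-C1, 0.31.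

There remains the position of the saddle point along the path. The path runs in one stage, with a synchronicity of 1.00 at the transition state. N2-C1 has made 75% of its change in bond order at the transition state, and C1-C6 has made 74% of its change in bond order. The two breaking bonds have made 74% of their change in bond order on average. The blind forecast that the transition state would be central does not hold: this is a late transition state.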